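`C/[C:5](c1c(F)c(F)c(F)c(F)c1F)=[S+:1]\[O-:2].FC(F)(F)[C:9]#[CH:3]>>C[C@@:5]1(c2c(F)c(F)c(F)c(F)c2F)[S:1][O:2][C:9](C(F)(F)F)=[CH:3]1`

`C/[C:5](C1OCCO1)=[S+:1]\[O-:2].FC(F)(F)[C:9]#[CH:3]>>C[C@@:5]1(C2OCCO2)[S:1][O:2][C:9](C(F)(F)F)=[CH:3]1`

Read from left to right, both reactions drawn here are of one class: each is a 1,3-dipolar cycloaddition of a sulfine (a thiocarbonyl oxide) to an alkyne.

In the pentafluorophenyl member and in the 1,3-dioxolan-2-yl member alike, the alkyne is the same molecule: C3 carries a hydrogen, C9 carries a trifluoromethyl group, and a triple bond joins the two. The sulfine core is shared as well: C5 is double-bonded to S1, which bears a formal positive charge, and O2, bonded to S1, bears a formal negative charge. C5 carries a methyl group in each sulfine. Two bonds form, C5-C3 and O2-C9, which join the hydrogen-bearing alkyne carbon to the sulfine carbon and the trifluoromethyl-bearing alkyne carbon to the sulfine oxygen. C5-S1 drops to a single bond, and C3-C9 is a double bond in the products. No atom leaves either molecule. The one group that differs sits directly on C5, an atom that gains a bond. In the pentafluorophenyl member it is a pentafluorophenyl ring, attached through a ring carbon. In the 1,3-dioxolan-2-yl member it is a five-membered ring attached through the carbon between its two oxygens. Each product is a five-membered ring of C5, S1, O2, C9 and C3 with no formal charges, in which C5 is a stereocentre bearing the methyl group and the group that differs.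

The geometries come from B3LYP-D3(BJ)/def2-SVP for both levels; both members' barriers are counted from the separated molecules; electronic energy and the gas phase hold for every barrier here; which barrier is the lower is said only for gaps over 1.0 kcal/mol. The pentafluorophenyl member comes to a barrier of 22.7 kcal/mol at M06-2X/def2-TZVP, the 1,3-dioxolan-2-yl member to one of 21.1 kcal/mol, a gap of 1.6 kcal/mol with the 1,3-dioxolan-2-yl member as the lower. At ωB97M-V/def2-TZVP one finds a barrier of 22.0 kcal/mol for the pentafluorophenyl member and of 20.6 kcal/mol for the 1,3-dioxolan-2-yl member; the 1,3-dioxolan-2-yl member's is the lower by 1.4 kcal/mol. Set against M06-2X/def2-TZVP, ωB97M-V/def2-TZVP moves the pentafluorophenyl member's barrier by -0.7 kcal/mol and the 1,3-dioxolan-2-yl member's by -0.5 kcal/mol; the 1,3-dioxolan-2-yl member's barrier less the pentafluorophenyl member's makes a gap of -1.6 kcal/mol before the change and of -1.4 kcal/mol after, a move of 0.2 kcal/mol. Over 566 counted pairs, made of 461 reactions of this class, the median size of a barrier's move is 0.6 kcal/mol, that of a gap's move 0.2 kcal/mol; 0.5 kcal/mol or less holds for eight of ten gaps; 259 of the pairs have a gap that is called at M06-2X/def2-TZVP: at ωB97M-V/def2-TZVP the order is kept in 251 of these, turned round in none and too close to call in 8; this pair is among those counted. As for a further pair of this class, what the gap is at M06-2X/def2-TZVP serves as the estimate at ωB97M-V/def2-TZVP, and 0.5 kcal/mol is what eight of ten keep within; a barrier by itself moves by 0.6 kcal/mol in the median, at least twice as far as a gap (0.2 kcal/mol); how true either level is lies outside these numbers. The gap of this pair moves by 0.2 kcal/mol, which lies within the 0.5 kcal/mol of eight in ten; the pair's order holds: the 1,3-dioxolan-2-yl member has the lower barrier at M06-2X/def2-TZVP and at ωB97M-V/def2-TZVP.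

How often such an estimate holds was counted on some computed cases of the class; for further cases it may hold less often.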